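Student: When somebody quotes the barrier of this cycloaddition, which number do they mean?

Tutor: Let us begin with the two molecules as drawn. The diene `N#C[C:2]1=[CH:1]CC[CH:5]=[CH:4]1` is a six-membered ring with two conjugated double bonds. The cyano group sits on C2, next to the reacting end C1, and the other reacting end, C5, carries only a hydrogen and its ring neighbours. The alkene `O=[N+]([O-])[CH:3]=[CH2:9]` bears the nitro group on C3, and C9 is a plain methylene end. In the product `N#C[C:2]1=[CH:4][C@@H:5]2CC[C@H:1]1[C@@H:3]([N+](=O)[O-])[CH2:9]2` C1 is joined to C3 and C5 to C9. Two new bonds are needed: C1-C3 forms and C5-C9 forms. Of the old double bonds, C1-C2 drops to a single bond, C4-C5 drops to a single bond, and C3-C9 drops to a single bond, while C2-C4 rises to a double bond. The reacting atoms make a ring of six atoms at the transition state, and the arrangement is exo.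

So there is one saddle point. How high does it lie, and above what? Does the number stay put when the same geometries are evaluated by other methods?

Before any energy, a convention has to be fixed: barriers are counted from the separated molecules; unless something else is named they are given in electronic energy, in the gas phase, at ωB97M-V/def2-TZVP//B3LYP-D3(BJ)/def2-SVP. With that settled, the calculation finds a barrier in electronic energy above the separated molecules at ωB97M-V/def2-TZVP//B3LYP-D3(BJ)/def2-SVP in the gas phase that comes to 16.9 kcal/mol.

Now the starting point of the count. From where else can the count begin? For the same saddle point there is also a barrier in electronic energy above the complex of the two partners at ωB97M-V/def2-TZVP//B3LYP-D3(BJ)/def2-SVP in the gas phase that comes to 23.9 kcal/mol. How far apart do the two zeros lie at the level of the geometry itself? There, counted from the complex of the two partners the barrier in electronic energy at B3LYP-D3(BJ)/def2-SVP in the gas phase is 9.6 kcal/mol higher than counted from the separated molecules. Keep basis-set superposition in mind: with a double-zeta basis, partners that sit close use each other's basis functions, so the complex and the saddle point both come out a few kcal/mol too low relative to the separated molecules.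

Next, the level of theory, with the structures kept fixed. Set side by side, the barrier in electronic energy above the separated molecules in the gas phase, always with the saddle point and the minima on both sides as optimised at B3LYP-D3(BJ)/def2-SVP, comes to 9.1 kcal/mol at B3LYP-D3(BJ)/def2-SVP, 8.8 kcal/mol at B3LYP-D3(BJ)/6-31G(d), 7.6 kcal/mol at PBE0-D3(BJ)/def2-SVP, 11.2 kcal/mol at PBE0-D3(BJ)/def2-TZVP and 16.9 kcal/mol at ωB97M-V/def2-TZVP. Each of these can be set against the geometry's own level. Changing only the basis set, set against B3LYP-D3(BJ)/def2-SVP, B3LYP-D3(BJ)/6-31G(d)//B3LYP-D3(BJ)/def2-SVP moves the barrier, counted from the separated molecules, by 0.2 kcal/mol, which counts as about the same, both in electronic energy in the gas phase. Changing only the functional, set against B3LYP-D3(BJ)/def2-SVP, PBE0-D3(BJ)/def2-SVP//B3LYP-D3(BJ)/def2-SVP lowers the barrier, counted from the separated molecules, by 1.5 kcal/mol, both in electronic energy in the gas phase. And with that functional in its other basis set, set against B3LYP-D3(BJ)/def2-SVP, PBE0-D3(BJ)/def2-TZVP//B3LYP-D3(BJ)/def2-SVP raises the barrier, counted from the separated molecules, by 2.1 kcal/mol, both in electronic energy in the gas phase.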